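`C[N+:8](=[CH2:2])[CH2-:1].C[C:9]#[C:4]c1ccccc1Cl`

Five atoms make up the ring in which the bonds change: C1, N8 and C2 from one molecule, C4 and C9 from the other. As drawn, the reaction is `C[N+:8](=[CH2:2])[CH2-:1].C[C:9]#[C:4]c1ccccc1Cl>>C[N:8]1[CH2:2][C:9](C)=[C:4](c2ccccc2Cl)[CH2:1]1`. As drawn, from left to right, this step is a 1,3-dipolar cycloaddition of an azomethine ylide to an alkyne.

The ylide `[CH2:2]=[N+:8]([CH2-:1])C` is a row of three atoms, C1, N8 and C2. N8 carries a methyl group and a formal positive charge, and it is drawn with a double bond to C2. C1 is a methylene end with a formal negative charge. The alkyne `C[C:9]#[C:4]c1ccccc1Cl` has its triple bond between C9 and C4. C9 carries a methyl group, and C4 carries a benzene ring with a chlorine atom in the ortho position.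

The product `C[C:9]1=[C:4](c2ccccc2Cl)[CH2:1][N:8](C)[CH2:2]1` is drawn with a five-membered ring that holds N8. Two bonds form, C2-C9 and C1-C4. The carbon with the methyl group is thus joined to C2, and the carbon with the chlorinated ring is joined to C1. C2-N8 drops to a single bond. C9-C4 is drawn triple in the alkyne and double in the ring. In the ring, N8 has a methylene carbon on each side, C1 and C2, and it keeps its methyl group.

The drawing shows neither the energies nor the state of the bonds along the way. The setting, unless another is named: electronic energy, B3LYP-D3(BJ)/def2-SVP, the gas phase, with a barrier measured from the complex of the two partners. Bond orders are Wiberg bond orders in the IAO basis.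

Where does the transition state lie? The transition state comes at 24% of the stretch of the path in which the bonds change. The atoms to look at there are C2 and C9, then C1 and C4: the point at 24% of the stretch of the path in which the bonds change has an electronic energy at B3LYP-D3(BJ)/def2-SVP in the gas phase of 2.7 kcal/mol above the complex of the two partners, with 2.42 Å for C2-C9 (bond order 0.22), 2.65 Å for C1-C4 (0.14). The path has a single stage.

How high is the barrier to that saddle point? The calculation gives a barrier that comes to 2.7 kcal/mol in electronic energy above the complex of the two partners at B3LYP-D3(BJ)/def2-SVP in the gas phase. Beside it stands a barrier that comes to 4.3 kcal/mol in electronic energy above the complex of the two partners at ωB97M-V/def2-TZVP//B3LYP-D3(BJ)/def2-SVP in the gas phase.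

Is the transition state early or late, judged by the bond orders of C2-C9 and C1-C4? At the transition state the two forming bonds stand, on average, at 17% of their change in bond order; under 40% counts as early and over 60% as late, so it is early; the per cent of the stretch measures something else, the place on the way.

What do C2-C9 and C1-C4 measure on the far side of the transition state? The point at 74% of the stretch of the path in which the bonds change has an electronic energy at B3LYP-D3(BJ)/def2-SVP in the gas phase of 28.5 kcal/mol below the complex of the two partners, with 1.67 Å for C2-C9 (bond order 0.88), 2.07 Å for C1-C4 (0.66). The path goes on beyond the point at 74% of that stretch: the energy there is still 44.6 kcal/mol above the minimum at the product end of the path. The step has a -73.1 kcal/mol reaction energy in electronic energy between the minima at the two ends of the path at B3LYP-D3(BJ)/def2-SVP in the gas phase.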